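`Fc1ccccc1[C:1]#[N+:4][S-:8].CO[C:7]#[C:5]C`

Both reactions start from the same nitrile sulfide, `Fc1ccccc1[C:1]#[N+:4][S-:8]`, in which C1 carries a fluorophenyl ring and N4 stands between C1 and S8. Its partner is an alkyne with a methyl group on C5. What varies sits on C7, the other alkyne carbon: `C[C:5]#[C:7]OC` has the oxygen of a methoxy group bonded straight to C7, and `C[C:5]#[C:7]CO` has the methylene carbon of a hydroxymethyl group there. C1-C7 forms, and S8-C5 forms at the other alkyne carbon. The changed group sits on an atom that gains a bond.

What should an oxygen on C7 do? The forecaster reasoned that its lone pair would conjugate into the triple bond and polarise it strongly. It reasoned that this polarisation would push charge the wrong way on a path joining C7 to C1 and C5 to S8. The forecaster argued that the oxygen would also have to give up part of its conjugation with the alkyne. A hydroxymethyl group on C7 should leave the two alkyne carbons nearly equivalent and bring no such conflict. The forecaster expected the hydroxymethyl member to have the lower barrier and also guessed a size for the gap.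

What follows is electronic energy at ωB97M-V/def2-TZVP on geometries from B3LYP-D3(BJ)/def2-SVP in the gas phase wherever nothing else is named, with each barrier counted from the separated molecules. As for the two barriers, the blind forecast that the hydroxymethyl member would have the lower barrier holds: the barrier in electronic energy above the separated molecules at ωB97M-V/def2-TZVP//B3LYP-D3(BJ)/def2-SVP in the gas phase for the hydroxymethyl member, 12.2 kcal/mol, is lower than that for the methoxy member, 13.4 kcal/mol. The blind forecast of 2.0 kcal/mol for the gap by which the hydroxymethyl member would lie below the other, both barriers taken in electronic energy above the separated molecules at ωB97M-V/def2-TZVP//B3LYP-D3(BJ)/def2-SVP in the gas phase, came out 0.8 kcal/mol too large, which counts as a hit. In the calculation, the barrier in electronic energy above the separated molecules at ωB97M-V/def2-TZVP//B3LYP-D3(BJ)/def2-SVP in the gas phase of the methoxy member lies 1.2 kcal/mol above that of the hydroxymethyl member. The same two structures also carry a second pair of barriers: the barrier in electronic energy above the separated molecules at B3LYP-D3(BJ)/def2-SVP in the gas phase for the hydroxymethyl member, 8.2 kcal/mol, is lower than that for the methoxy member, 9.6 kcal/mol.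

What does each transition state look like around C7? That atom carries the changed group, and the bond it gains is C1-C7. The optimised structures have 2.31 Å for C1-C7 and 2.72 Å for S8-C5 at the transition state of the hydroxymethyl member, and alongside stands 2.29 Å for C1-C7 and 2.79 Å for S8-C5 at the transition state of the methoxy member.

The bond orders are of Wiberg's kind, in the IAO basis, at B3LYP-D3(BJ)/def2-SVP. With that measure in hand, how far have the bonds come? The two members are about the same in the C1-C7 distance, the mean share of their change in bond order that the two forming bonds have made and the synchronicity, all at the transition state. Within each member, S8-C5 and C1-C7 are about equally far along at the transition state of the hydroxymethyl member, and C1-C7 and S8-C5 are about equally far along at the transition state of the methoxy member. The transition state is early in both members.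

The remaining bond joins S8 to C5, the alkyne carbon that carries the methyl group. For this distance, S8-C5 at the transition state of the hydroxymethyl member, 2.72 Å, is shorter than that bond at the transition state of the methoxy member, 2.79 Å.

Where does each reaction end? The methoxy product is `COc1c(-c2ccccc2F)nsc1C` and the hydroxymethyl product is `Cc1snc(-c2ccccc2F)c1CO`. The reaction energy in electronic energy between the separate, relaxed molecules of the two sides at ωB97M-V/def2-TZVP//B3LYP-D3(BJ)/def2-SVP in the gas phase for the hydroxymethyl member, -87.2 kcal/mol, is higher than that for the methoxy member, -90.2 kcal/mol.

Does the S8-C5 distance at the transition state go along with the barrier in this pair?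

In this pair the lower barrier in electronic energy above the separated molecules at ωB97M-V/def2-TZVP//B3LYP-D3(BJ)/def2-SVP in the gas phase goes with the shorter S8-C5 distance at the transition state.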